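I take the step exactly as drawn: `[O:6]=[C:1]([O:8][C:4](C)([CH3:5])C)N1C[C@H](O)Cn2nc(c(-c3ccc(=O)n(n3)-c3c(cccc3)C)c12)-c1ccc(cc1)F>>[OH:6][C:1](=[O:8])N1C[C@@H](Cn2nc(-c3ccc(cc3)F)c(c12)-c1ccc(=O)n(-c2ccccc2C)n1)O.C[C:4](C)=[CH2:5]`. I begin at the nitrogen of the saturated ring. It carries a carbonyl carbon, C1. C1 bears two oxygens: O6, doubly bonded, and O8, singly bonded. O8 carries C4, and C4 carries three methyl groups. One of those methyl carbons is labelled C5, and one of its hydrogens is named H5. No atom carries a formal charge as drawn. The hydroxyl group and the fluorophenyl ring bear no labels, and I leave them aside.

The reaction is a loss of isobutene from a tert-butyl carbamate.

Now I list the changes. One bond forms: O6-H5. Two bonds break: O8-C4 and C5-H5. In the reactant H5 sits on C5; in the product it sits on O6. C1 keeps both oxygens, but the drawing swaps their roles. C1-O6 becomes a single bond. C1-O8 becomes a double bond. C4-C5 becomes a double bond too, and that gives the alkene. I have the inventory, and I can move on.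

What I cannot read off the drawing is the structure at the saddle point. How long are the three bonds there? I need reference values for two of them. The reactant has O8-C4 of length 1.47 Å in the path's first minimum and C5-H5 at 1.09 Å at the start of the path. The product has O6-H5 measuring 0.98 Å at the product end of the path. Now the structure between the two sides. It shows lengths of 1.42 Å for O6-H5 and 2.26 Å for O8-C4 and 1.25 Å for C5-H5 at the transition state.

Lengths are one measure. I want a second one. Here, bond orders are of Wiberg's kind, by GFN2-xTB. What are the orders of the three bonds that form or break? The computation gives an O6-H5 bond order of 0.27 at the saddle point, an O8-C4 bond order of 0.15 and a C5-H5 bond order of 0.54. And the three bonds whose order changes? There I read a C1-O6 bond order of 1.36, a C1-O8 bond order of 1.47 and a C4-C5 bond order of 1.37.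

That fixes the geometry and the bonding. Two questions remain, and both concern energy. How high is the climb? Where do the products lie?

The source of the energies and coordinates is OrbMol v2 (a neural network potential). The potential approximates ωB97M-V in def2-TZVPD. Every electronic energy holds a correction from a small network trained on similar steps at the potential's target DFT level. For these energies, counting starts at the reactant-side minimum, with gas-phase electronic energy. The step faces an activation barrier of 40.0 kcal/mol. On the product side, the calculation yields a 13.7 kcal/mol reaction energy from one end of the path to the other, where the products remain together as one complex. The barrier rests on one initial conformer. The electronic energies contain no zero-point energy, and a hydrogen moves in this step.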